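Read the starting material `Fc1ccc([CH2:8]/[CH:3]=[CH:4]\[CH:9]=[CH2:5])cc1` from the ring outward. A benzene ring carries fluorine at one end and, opposite to it, the methylene carbon C8. C8 holds the hydrogen H8 and is bonded to C3. From C3 runs a diene: C3 is double-bonded to C4, C4 is single-bonded to C9, and C9 is double-bonded to the terminal methylene carbon C5. C8 therefore stands between the aryl ring and the diene, and C5 is the open end of the chain.

In the product `Fc1ccc(/[CH:8]=[CH:3]/[CH:4]=[CH:9]\[CH3:5])cc1` the hydrogen has changed ends. H8-C8 breaks and H8-C5 forms, which turns C5 into a methyl group. The double bonds move along by one position in the same step. C8-C3 rises to a double bond and C3-C4 drops to a single bond. C4-C9 rises to a double bond and C9-C5 drops to a single bond. The new diene begins at C8, directly on the fluorophenyl ring.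

The saddle point and the minima on both sides were optimised at B3LYP-D3(BJ)/def2-SVP. The other levels are single points on these structures. What does the hydrogen shift cost, and how far does the answer depend on the level that is asked? One convention before any energy: energies are given in electronic energy at B3LYP-D3(BJ)/def2-SVP in the gas phase, unless something else is named, and a barrier is counted from the reactant at its lowest located minimum.

The shifts are told ahead of the barriers, one level after another. In electronic energy in the gas phase, the change from B3LYP-D3(BJ)/def2-SVP to M06-2X/6-311+G(d,p)//B3LYP-D3(BJ)/def2-SVP raises the barrier, counted from the reactant at its lowest located minimum, by 3.6 kcal/mol. In electronic energy in the gas phase, the change from B3LYP-D3(BJ)/def2-SVP to M06-2X/def2-TZVP//B3LYP-D3(BJ)/def2-SVP raises the barrier, counted from the reactant at its lowest located minimum, by 3.8 kcal/mol. Next in line, in electronic energy in the gas phase, the change from B3LYP-D3(BJ)/def2-SVP to PBE0-D3(BJ)/def2-TZVP//B3LYP-D3(BJ)/def2-SVP moves the barrier, counted from the reactant at its lowest located minimum, by 0.9 kcal/mol, which counts as about the same. Two levels remain. In electronic energy in the gas phase, the change from B3LYP-D3(BJ)/def2-SVP to ωB97M-V/def2-TZVP//B3LYP-D3(BJ)/def2-SVP raises the barrier, counted from the reactant at its lowest located minimum, by 4.3 kcal/mol. In electronic energy in the gas phase, the change from B3LYP-D3(BJ)/def2-SVP to ωB97X-D/def2-SVP//B3LYP-D3(BJ)/def2-SVP raises the barrier, counted from the reactant at its lowest located minimum, by 2.4 kcal/mol.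

What, then, is the barrier itself at each level? For this one saddle point, keeping the structures of the saddle point and of the minima on both sides as B3LYP-D3(BJ)/def2-SVP gave them, the barrier in electronic energy above the reactant at its lowest located minimum in the gas phase is 31.1 kcal/mol at B3LYP-D3(BJ)/def2-SVP, 34.6 kcal/mol at M06-2X/6-311+G(d,p), 34.9 kcal/mol at M06-2X/def2-TZVP, 30.1 kcal/mol at PBE0-D3(BJ)/def2-TZVP, 35.4 kcal/mol at ωB97M-V/def2-TZVP and 33.4 kcal/mol at ωB97X-D/def2-SVP.

How does the product compare with the starting material in energy? At the geometry's own level the calculation finds a reaction energy in electronic energy between the separate, relaxed molecules of the two sides at B3LYP-D3(BJ)/def2-SVP in the gas phase that comes to -7.5 kcal/mol. The single points then yield a reaction energy in electronic energy between the separate, relaxed molecules of the two sides at M06-2X/6-311+G(d,p)//B3LYP-D3(BJ)/def2-SVP in the gas phase that comes to -5.0 kcal/mol. The next single point leads to a reaction energy in electronic energy between the separate, relaxed molecules of the two sides at M06-2X/def2-TZVP//B3LYP-D3(BJ)/def2-SVP in the gas phase that comes to -5.6 kcal/mol. Next comes a reaction energy in electronic energy between the separate, relaxed molecules of the two sides at PBE0-D3(BJ)/def2-TZVP//B3LYP-D3(BJ)/def2-SVP in the gas phase that comes to -6.9 kcal/mol. After that stands a reaction energy in electronic energy between the separate, relaxed molecules of the two sides at ωB97M-V/def2-TZVP//B3LYP-D3(BJ)/def2-SVP in the gas phase that comes to -4.7 kcal/mol. The series ends with a reaction energy in electronic energy between the separate, relaxed molecules of the two sides at ωB97X-D/def2-SVP//B3LYP-D3(BJ)/def2-SVP in the gas phase that comes to -5.7 kcal/mol.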